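Question: what is the barrier of the step `CC(C)/[CH:6]=[S+:3]/[O-:5].O=[N+]([O-])c1ccc([C:7]#[CH:9])cc1>>CC(C)[C@H:6]1[S:3][O:5][CH:9]=[C:7]1c1ccc([N+](=O)[O-])cc1`, and how far does its value depend on the level of theory?

In the sulfine, C6 carries an isopropyl group and one hydrogen and is double-bonded to S3. S3 carries a formal positive charge and is bonded to O5, which carries a formal negative charge. In the alkyne, C7 bears the para-nitrophenyl ring, while C9 is the terminal carbon with its hydrogen. Two bonds form, C6-C7 and O5-C9. The product is a five-membered ring of C6, S3, O5, C9 and C7, in which C6-S3 drops to a single bond and the triple bond C7-C9 is drawn as a double bond. As drawn, from left to right, this step is a 1,3-dipolar cycloaddition of a sulfine (a thiocarbonyl oxide) to an alkyne.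

The forecaster reasoned that a sulfine is a comparatively weak dipole and that a terminal alkyne is a stiff partner that must bend on the way to the saddle point. The nitro group was expected to activate the alkyne against these. The barrier should reflect the balance of these effects.

For the reaction energy, the forecaster reasoned that an alkyne pi bond and a weak carbon-sulfur pi bond are traded for two new single bonds and a conjugated ring alkene. Closing a ring from an alkyne should pay well, but the weak sulfur-oxygen bond and the lost charge separation should take some of that back. The step was expected to be clearly but not extremely exothermic.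

The level is ωB97M-V/def2-TZVP//B3LYP-D3(BJ)/def2-SVP in the gas phase and the energies are given in electronic energy, unless something else is named; a barrier is counted from the separated molecules. The calculation arrives at a 20.2 kcal/mol barrier in electronic energy above the separated molecules at ωB97M-V/def2-TZVP//B3LYP-D3(BJ)/def2-SVP in the gas phase. The blind forecast of 17.0 kcal/mol for the barrier in electronic energy above the separated molecules at ωB97M-V/def2-TZVP//B3LYP-D3(BJ)/def2-SVP in the gas phase lies 3.2 kcal/mol under the calculated value.

Now the same structures once more. With the saddle point and the minima on both sides kept as optimised at B3LYP-D3(BJ)/def2-SVP, the barrier in electronic energy above the separated molecules in the gas phase comes to 7.9 kcal/mol at B3LYP-D3(BJ)/def2-SVP, 16.9 kcal/mol at B3LYP-D3(BJ)/def2-TZVP, 12.4 kcal/mol at M06-2X/6-31G(d), 13.3 kcal/mol at ωB97X-D/def2-SVP and 20.2 kcal/mol at ωB97M-V/def2-TZVP. Three shifts go with these values. In electronic energy in the gas phase, the change from B3LYP-D3(BJ)/def2-SVP to B3LYP-D3(BJ)/def2-TZVP//B3LYP-D3(BJ)/def2-SVP raises the barrier, counted from the separated molecules, by 9.0 kcal/mol. Next, in electronic energy in the gas phase, the change from B3LYP-D3(BJ)/def2-SVP to M06-2X/6-31G(d)//B3LYP-D3(BJ)/def2-SVP raises the barrier, counted from the separated molecules, by 4.4 kcal/mol. Likewise, in electronic energy in the gas phase, the change from B3LYP-D3(BJ)/def2-SVP to ωB97X-D/def2-SVP//B3LYP-D3(BJ)/def2-SVP raises the barrier, counted from the separated molecules, by 5.3 kcal/mol.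

What remains is where the step leads. The path comes to a reaction energy of -47.8 kcal/mol in electronic energy between the minima at the two ends of the path at ωB97M-V/def2-TZVP//B3LYP-D3(BJ)/def2-SVP in the gas phase. Beside that stands a reaction energy of -58.9 kcal/mol in electronic energy between the minima at the two ends of the path at B3LYP-D3(BJ)/def2-SVP in the gas phase. The calculation also returns a reaction energy of -53.2 kcal/mol in electronic energy between the separate, relaxed molecules of the two sides at ωB97M-V/def2-TZVP//B3LYP-D3(BJ)/def2-SVP in the gas phase. The blind forecast of -32.0 kcal/mol for the reaction energy in electronic energy between the separate, relaxed molecules of the two sides at ωB97M-V/def2-TZVP//B3LYP-D3(BJ)/def2-SVP in the gas phase lies 21.2 kcal/mol over the calculated value.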